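Student: If I quote a barrier for this cycloaddition, how much does the number depend on the level at which it is evaluated?

Tutor: Start with what is drawn. The diene is `CC[C:5]1=[CH:1][CH:4]=[CH:9]C1`, a five-membered ring. C5 carries an ethyl group and is joined to the ring's methylene carbon; C9, at the other end of the diene, carries a hydrogen and is joined to that same methylene carbon. C1 and C4 lie between them. The alkene is `N#C/[CH:6]=[CH:7]/C#N`: C6 and C7 each bear one cyano group and one hydrogen, and the two cyano groups stand trans across C6-C7.

The product is `CC[C@:5]12C[C@H:9]([CH:4]=[CH:1]1)[C@H:7](C#N)[C@H:6]2C#N`. Two bonds form: C5-C6 is a new bond, and C9-C7 is a new bond. C5-C1 drops to a single bond, C4-C9 drops to a single bond, and C6-C7 drops to a single bond. C1-C4 rises to a double bond. At the saddle point the reacting atoms form a ring of six atoms.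

The saddle point and the minima on both sides were optimised at B3LYP-D3(BJ)/def2-SVP, and every other level is a single point on those geometries. How high is the barrier at the geometry's own level, and what does each other level make of it? A word on conventions comes before any energy: barriers are counted from the separated molecules; unless something else is named they are given in electronic energy, in the gas phase, at B3LYP-D3(BJ)/def2-SVP.

For the approach of the two molecules the calculation finds a barrier of 3.7 kcal/mol in electronic energy above the separated molecules at B3LYP-D3(BJ)/def2-SVP in the gas phase. Going on to the product, it has a reaction energy in electronic energy between the separate, relaxed molecules of the two sides at B3LYP-D3(BJ)/def2-SVP in the gas phase that comes to -28.6 kcal/mol.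

Now the other levels, one by one. The next level shares its functional's name with the geometry's own, and the single points yield a barrier of 14.3 kcal/mol in electronic energy above the separated molecules at B3LYP/6-31G(d)//B3LYP-D3(BJ)/def2-SVP in the gas phase. As for the shift, in electronic energy in the gas phase, the change from B3LYP-D3(BJ)/def2-SVP to B3LYP/6-31G(d)//B3LYP-D3(BJ)/def2-SVP raises the barrier, counted from the separated molecules, by 10.6 kcal/mol. The product side comes with a reaction energy in electronic energy between the separate, relaxed molecules of the two sides at B3LYP/6-31G(d)//B3LYP-D3(BJ)/def2-SVP in the gas phase that comes to -18.1 kcal/mol.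

Then comes a level that shares its basis set with the geometry's own, and here the saddle point stands at a barrier of 0.9 kcal/mol in electronic energy above the separated molecules at PBE0-D3(BJ)/def2-SVP//B3LYP-D3(BJ)/def2-SVP in the gas phase. Set against the starting value, in electronic energy in the gas phase, the change from B3LYP-D3(BJ)/def2-SVP to PBE0-D3(BJ)/def2-SVP//B3LYP-D3(BJ)/def2-SVP lowers the barrier, counted from the separated molecules, by 2.8 kcal/mol. Its single points on the minima give a reaction energy in electronic energy between the separate, relaxed molecules of the two sides at PBE0-D3(BJ)/def2-SVP//B3LYP-D3(BJ)/def2-SVP in the gas phase that comes to -38.7 kcal/mol.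

One level remains, and its single points return a barrier of 8.5 kcal/mol in electronic energy above the separated molecules at ωB97M-V/def2-TZVP//B3LYP-D3(BJ)/def2-SVP in the gas phase. For the overall change it has a reaction energy in electronic energy between the separate, relaxed molecules of the two sides at ωB97M-V/def2-TZVP//B3LYP-D3(BJ)/def2-SVP in the gas phase that comes to -34.3 kcal/mol. For the shift, in electronic energy in the gas phase, the change from B3LYP-D3(BJ)/def2-SVP to ωB97M-V/def2-TZVP//B3LYP-D3(BJ)/def2-SVP raises the barrier, counted from the separated molecules, by 4.8 kcal/mol.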